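`COC(OC)[C@@:4]1(C)[CH2:2][C:3](=O)[O:9]1`

A methyl group and a dimethoxymethyl group share the ring carbon C4, and the neighbouring ring carbon C2 is a bare methylene, in the step as drawn: `COC(OC)[C@@:4]1(C)[CH2:2][C:3](=O)[O:9]1>>COC(OC)[C:4](C)=[O:9].O=[C:3]=[CH2:2]`. The step drawn here, read from left to right, is a [2+2] cycloreversion of a beta-lactone to a ketene and a carbonyl compound.

The reactant is a beta-lactone, and its ring has four atoms. Going round it, C4 is joined to C2, C2 to the carbonyl carbon C3, C3 to the ring oxygen O9, and O9 back to C4. C3 also carries the carbonyl oxygen outside the ring and has no hydrogen. C2 carries two hydrogens and nothing else beyond its ring bonds. C4 has no hydrogen: beyond its ring bonds it holds the methyl group and the dimethoxymethyl group, whose carbon bears two methoxy groups and one hydrogen. C4 is the one stereocentre drawn in the reactant.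

Two ring bonds break, and they lie across the ring from each other. C2-C4 breaks, between the methylene carbon and the substituted carbon. O9-C3 breaks, between the ring oxygen and the carbonyl carbon. The two ring bonds left over are C2-C3 and C4-O9, and each rises to a double bond. No hydrogen shifts, and the methyl and dimethoxymethyl groups stay on C4. The ring is gone and two molecules stand in its place. One is ketene, `[CH2:2]=[C:3]=O`, with C3 now double-bonded to C2 and to its carbonyl oxygen. The other is the ketone `COC(OC)[C:4](C)=[O:9]`, in which O9 is the carbonyl oxygen on C4 and the stereocentre is gone.

Barriers from the reactant at its lowest located minimum, in electronic energy, in the gas phase, on geometries optimised at B3LYP-D3(BJ)/def2-SVP. The barrier of this step: 53.0 kcal/mol at B3LYP-D3(BJ)/def2-SVP; 57.7 kcal/mol at ωB97M-V/def2-TZVP; the move, +4.7 kcal/mol. Of its class 161 steps are computed alike: for them that move has a median of +5.4 kcal/mol, and eight of ten lie between +3.5 kcal/mol and +7.9 kcal/mol: this step lies inside that span. A next step of this class computed alike: its barrier at B3LYP-D3(BJ)/def2-SVP plus the class's median, give or take 2.5 kcal/mol, is what to expect at ωB97M-V/def2-TZVP: it held in eight of ten or more of these steps. For this step the sum is 58.4 kcal/mol and the barrier at ωB97M-V/def2-TZVP 57.7 kcal/mol: 0.7 kcal/mol apart, within the allowance.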